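The reaction `COC(=O)[C:6]1=[C:3](c2ccccc2F)[N:4](C)[C:9](=[O:2])[C:8]1=[O:10]>>COC(=O)[C:6](/[C:3](c1ccccc1F)=[N:4]/C)=[C:8]=[O:10].[C-:9]#[O+:2]` asks for two bonds to be broken, N4-C9 and C9-C8, and for no new bond between atoms that were apart. Both broken bonds end at C9, so C9 is cut out of the ring and takes O2 with it. The reactant `COC(=O)[C:6]1=[C:3](c2ccccc2F)[N:4](C)[C:9](=[O:2])[C:8]1=[O:10]` is a five-membered ring of N4, C3, C6, C8 and C9. N4 carries a methyl group, C3 carries a fluorophenyl ring whose fluorine stands ortho to the point of attachment, and C6 carries the methyl ester group. C8 and C9 are adjacent carbonyl carbons, bearing O10 and O2, and C6-C3 is the ring's carbon-carbon double bond. Removing C9 leaves an open chain running N4, C3, C6, C8, O10, and the bonding along that chain has to be rewritten. N4 has lost its partner C9, and N4-C3 rises to a double bond. C6-C3 drops to a single bond. C8 has lost C9 as well, and C8-C6 rises to a double bond. C8-O10 is drawn double on both sides, and C6, C8 and O10 now form a ketene unit. Two molecules come out. One is `C/[N:4]=[C:3](/[C:6](=[C:8]=[O:10])C(=O)OC)c1ccccc1F`, in which C6 bears the ester group, the ketene carbon C8 and the imine carbon C3. The other is carbon monoxide, `[C-:9]#[O+:2]`, in which C9-O2 is drawn as a triple bond, with a formal minus charge on C9 and a formal plus charge on O2.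

Energies are electronic, at B3LYP-D3(BJ)/def2-SVP; the barrier is counted from the minimum at the reactant end of the path; each number in a solvent rests on single points at the gas-phase geometries and is set against the gas phase; 0.5 kcal/mol or less counts as about the same. For this loss of C9 and O2 from the ring, the calculation gives a barrier of 45.4 kcal/mol in the gas phase. For acetonitrile, the conductor-like model raises the barrier by 6.1 kcal/mol; SMD raises it by 7.7 kcal/mol. For toluene, the conductor-like model raises the barrier by 3.3 kcal/mol; SMD raises it by 4.8 kcal/mol. Acetonitrile leaves the barrier 2.8 kcal/mol above where toluene leaves it, both in the conductor-like model. The methyl group stays on N4 and the ester group stays on C6 in reactant and product alike. The charges are IAO charges. The labelled atoms are the five ring atoms N4, C3, C6, C8 and C9 and the carbonyl oxygens O2 and O10; at them N4-C9 and C9-C8 break, N4-C3 and C8-C6 rise to double bonds, C6-C3 drops to a single bond, C9-O2 is drawn as a triple bond in the product, and C8-O10 is drawn double on both sides. The labelled atoms bear 0.15 e less charge, whatever its sign, at the transition state than at the reactant end of the path. Take 100 steps computed alike whose labelled atoms bear over 0.10 e less charge, signs aside, at the transition state: acetonitrile in the conductor-like model lowers the barrier in 31 of them, leaves it about the same in 37 and raises it in 32; this step is among the 32 with the higher barrier; in SMD acetonitrile raises this step's barrier.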